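`N[CH2:4][CH2:6][CH:2](N)[N:9]=O`

Bonds to sort out. C4-N9 forms. C6-C4 breaks. C2-N9 breaks. C2-C6 rises to a double bond. I write the whole step down as `N[CH2:4][CH2:6][CH:2](N)[N:9]=O>>N[CH:2]=[CH2:6].N[CH2:4][N:9]=O` and check it atom by atom.

I start from `N[CH2:4][CH2:6][CH:2](N)[N:9]=O`. C2 carries an amino group and the nitroso nitrogen N9. C2 is joined to C6, and C6 is joined to C4, which carries the other amino group. So the chain runs C4, C6, C2, with N9 hanging on C2.

Now I move the pieces. N9 leaves C2 and takes hold of C4. C4 lets go of C6. That leaves C2 and C6 as a two-carbon fragment with the amino group still on C2, which is `C=CN`. C4 goes off with its own amino group and the nitroso group, which is `NCN=O`. One molecule in, two molecules out.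

What does the saddle point look like? The reacting atoms are C4, C6, C2 and N9, and at the saddle point they form a ring of four atoms. The geometry of that saddle point, and of the minima on both sides, was optimised at B3LYP-D3(BJ)/def2-SVP. Every other level here is a single point on those geometries.

Two things are open. How high is the barrier? And how far does that number differ from level to level?

I fix the convention before I touch an energy: barriers are counted from the minimum at the reactant end of the path; unless something else is named they are given in electronic energy, in the gas phase, at B3LYP-D3(BJ)/def2-SVP.

I begin with the dispersion term. At B3LYP-D3(BJ)/def2-SVP, in electronic energy, the D3(BJ) dispersion term moves the barrier, counted from the minimum at the reactant end of the path, by 0.3 kcal/mol, which counts as about the same.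

Next I go to a different level. Set against B3LYP-D3(BJ)/def2-SVP, M06-2X/def2-TZVP//B3LYP-D3(BJ)/def2-SVP raises the barrier, counted from the minimum at the reactant end of the path, by 7.8 kcal/mol, both in electronic energy in the gas phase.

Then the remaining level. Set against B3LYP-D3(BJ)/def2-SVP, ωB97M-V/def2-TZVP//B3LYP-D3(BJ)/def2-SVP raises the barrier, counted from the minimum at the reactant end of the path, by 8.6 kcal/mol, both in electronic energy in the gas phase.

Now the barriers themselves, in the same order of levels. For this four-atom ring the barrier in electronic energy above the minimum at the reactant end of the path in the gas phase, always with the saddle point and the minima on both sides as optimised at B3LYP-D3(BJ)/def2-SVP, comes to 62.6 kcal/mol at B3LYP-D3(BJ)/def2-SVP, 62.9 kcal/mol at B3LYP/def2-SVP, 70.4 kcal/mol at M06-2X/def2-TZVP and 71.2 kcal/mol at ωB97M-V/def2-TZVP.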